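What sits at the reacting atoms as drawn? The reaction is `C[CH2:1][CH2:7][OH:9].N/[N:4]=[CH:5]\N>>[O:9]=[CH2:7].C[CH2:1][CH:5](N)[NH:4]N`. On the left stands a primary alcohol, three carbons long. Its hydroxyl group, O9 with H9, sits on the methylene carbon C7, and next to C7 lies the methylene carbon C1, which carries the terminal methyl group. The second molecule holds one carbon, C5, double-bonded to the nitrogen N4. C5 bears a hydrogen and an amino group, and N4 bears an amino group of its own, so each end of the carbon-nitrogen double bond carries a nitrogen substituent. Both molecules are open chains and uncharged as drawn.

Steps of two public data sets, computed anew, with the same pattern of forming, breaking and order-changing bonds between the same elements make up its class.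

Which bonds are lost, and which are new? Two bonds break: C7-C1, which joins the methylene carbons of the alcohol, and O9-H9, the bond of the hydroxyl group. Two bonds form, and both reach across to the second molecule: C1-C5 and H9-N4.

What happens to the bonds between the remaining reacting atoms? Two further bonds change order. C7-O9 rises to a double bond, and C5-N4 drops to a single bond.

Which atoms make up the ring of the step? At the saddle point the reacting atoms form a ring of six atoms, which runs C1, C7, O9, H9, N4, C5 and closes back on C1.

What is new in the products? C7 and O9 leave as formaldehyde, with C7 keeping its two hydrogens. C5 now bears an ethyl group, built on C1, beside its hydrogen and amino group, and N4 bears the former H9 beside its amino group.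

The geometries come from B3LYP-D3(BJ)/def2-SVP; the barriers, electronic energies in the gas phase, count from the separated molecules.

The barrier of this step: 67.9 kcal/mol at M06-2X/def2-TZVP; 67.1 kcal/mol at ωB97M-V/def2-TZVP; the move, -0.8 kcal/mol.

The class's own record, 130 steps computed alike: a median move of +0.6 kcal/mol, eight of ten from -0.6 kcal/mol to +1.4 kcal/mol: this step lies under the lower end of that span.

What to allow for on a next step of this class computed alike: 1.2 kcal/mol around the barrier at M06-2X/def2-TZVP with the class's median added, as in eight of ten or more of these steps.

This step's own sum, 68.5 kcal/mol, misses its barrier at ωB97M-V/def2-TZVP by 1.4 kcal/mol: more than the allowance; taken as it is, the barrier at M06-2X/def2-TZVP misses that at ωB97M-V/def2-TZVP by 0.8 kcal/mol; this step is itself among the 130 steps counted.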